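I start with what is drawn. The diene is `[CH2:8]=[CH:4][C:5](=[CH2:7])C1CC1`. C5 carries a cyclopropyl ring, and C4 next to it carries only hydrogen. The two ends, C7 and C8, are plain methylene groups. The partner is `C[N:3]=[O:1]`, with a methyl group on N3 and nothing on O1.

Now the bonds. C8-N3 forms. C7-O1 forms. C4-C5 rises to a double bond. C8-C4 drops to a single bond, C5-C7 drops to a single bond, and N3-O1 drops to a single bond. The product `CN1CC=C(C2CC2)CO1` holds a ring of six atoms with nitrogen and oxygen side by side. At the saddle point the reacting atoms form a ring of six, and the arrangement is endo.

How high is the climb? The forecaster reasoned that the cyclopropyl group feeds electron density into the diene. It reasoned that a methyl group on nitrogen leaves the nitroso partner only mildly hungry for electrons. The barrier should then be that of an ordinary alkyl nitroso addition. For the reaction energy, the forecaster argued that a weak pi bond between nitrogen and oxygen is traded for two new sigma bonds. It expected a strong release of energy, though one that should be held back by the weak single bond left between nitrogen and oxygen.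

I fix my convention: the level is ωB97M-V/def2-TZVP//B3LYP-D3(BJ)/def2-SVP in the gas phase and the energies are given in electronic energy, unless something else is named; a barrier is counted from the separated molecules. For this saddle point the calculation finds a barrier of 14.2 kcal/mol in electronic energy above the separated molecules at ωB97M-V/def2-TZVP//B3LYP-D3(BJ)/def2-SVP in the gas phase. On the height: the blind forecast of 14.0 kcal/mol for the barrier in electronic energy above the separated molecules at ωB97M-V/def2-TZVP//B3LYP-D3(BJ)/def2-SVP in the gas phase lies 0.2 kcal/mol under the calculated value and counts as a hit. The blind forecast of -35.0 kcal/mol for the reaction energy in electronic energy between the separate, relaxed molecules of the two sides at ωB97M-V/def2-TZVP//B3LYP-D3(BJ)/def2-SVP in the gas phase lies 1.3 kcal/mol over the calculated value and counts as a hit.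

That is one barrier. I go on through the kinds of energy. With vibrations in their ground state, going from electronic energy to electronic energy with zero-point energy at B3LYP-D3(BJ)/def2-SVP in the gas phase raises the barrier, counted from the separated molecules, by 2.2 kcal/mol. The enthalpy of activation is the difference in heat content between the saddle point and the starting molecules, thermal terms included. Here I get a barrier of 15.5 kcal/mol in enthalpy above the separated molecules at ωB97M-V/def2-TZVP//B3LYP-D3(BJ)/def2-SVP in the gas phase. The next step is free energy, where going from electronic energy to free energy (harmonic, 1 atm) at B3LYP-D3(BJ)/def2-SVP in the gas phase raises the barrier, counted from the separated molecules, by 14.5 kcal/mol. That leaves a barrier of 28.8 kcal/mol in free energy (harmonic, 1 atm) above the separated molecules at ωB97M-V/def2-TZVP//B3LYP-D3(BJ)/def2-SVP in the gas phase. I change the treatment of the low modes and arrive at a barrier of 29.4 kcal/mol in free energy (low modes after Grimme, 1 atm) above the separated molecules at ωB97M-V/def2-TZVP//B3LYP-D3(BJ)/def2-SVP in the gas phase. Then I change the standard state and end with a barrier of 27.5 kcal/mol in free energy (low modes after Grimme, 1 M) above the separated molecules at ωB97M-V/def2-TZVP//B3LYP-D3(BJ)/def2-SVP in the gas phase.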